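`C[N:6]([CH:3]=O)[CH:7]=[O:9]`

A: Begin with the ring of four reacting atoms: C3, N6, C7 and O9. In the reactant `C[N:6]([CH:3]=O)[CH:7]=[O:9]`, N6 holds both the formyl carbon C3 and the carbonyl carbon C7, and O9 is the oxygen on C7.

B: And in the product `C/[N:6]=[CH:7]/[O:9][CH:3]=O`?

A: The formyl group sits on O9. Between the two pictures C3-O9 forms and N6-C3 breaks. As drawn, N6-C7 rises to a double bond and C7-O9 drops to a single bond.

B: What is changed in the second reaction?

A: One group, the one on C7. The hydrogen member carries a hydrogen there, the methyl member `C[C:7](=[O:9])[N:6](C)[CH:3]=O` a methyl group. Its product is `C/[C:7]([O:9][CH:3]=O)=[N:6]\C`.

B: C7 is a ring atom, but it is an end of neither C3-O9 nor N6-C3. It stands next to N6 and O9, the atoms that give up and receive the formyl carbon. How high is each barrier, and what does the methyl group do to it?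

A: A word on conventions: what follows is electronic energy at ωB97X-D3/def2-TZVP in the gas phase wherever nothing else is named, with each barrier counted from the reactant as the data set optimised it. The energies at ωB97X-D3/def2-TZVP are those of the data set of Grambow, Pattanaik and Green; the set checked for each saddle point that the motion of the imaginary mode fits the bonds that change and reports no path followed down from any of them; bond orders, charges and any energy named at B3LYP-D3(BJ)/def2-SVP are ours, on the data set's geometries. On the effect of the exchange, going from the hydrogen member to the methyl member lowers the barrier in electronic energy at ωB97X-D3/def2-TZVP in the gas phase (above the reactant as the data set optimised it) by 4.2 kcal/mol, from 45.7 kcal/mol to 41.5 kcal/mol.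

B: Now the saddle points. How is a bond's change gauged there?

A: By bond orders: the bond orders are of Wiberg's kind, in the IAO basis, at B3LYP-D3(BJ)/def2-SVP on the data set's geometries.

B: The methyl group stands beside both N6 and O9. How do the two bonds to C3 compare in the methyl member?

A: In the computed structure, N6-C3 and C3-O9 are about equally far along at the transition state of the methyl member.

B: And the two members set side by side?

A: By these measures, the two members are about the same in the mean share of their change in bond order that the two forming and breaking bonds have made, the share of its change in bond order that C3-O9 has made, the share of its change in bond order that N6-C3 has made and the synchronicity, all at the transition state.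

B: Where between reactant and product does each saddle point stand?

A: By the calculation, the transition state is central in both members.

B: What about the product side of each step?

A: For the two products, the reaction energy in electronic energy at ωB97X-D3/def2-TZVP in the gas phase (between the two sides as the data set optimised them) for the hydrogen member, 21.9 kcal/mol, and that for the methyl member, 21.3 kcal/mol, are about the same.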